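In the amide `N#Cc1[c:2]([NH:7][C:5](=[O:6])[CH2:4][CH2:8]C(OC)=[O:3])cccc1OCc1ccc2c(cccc2)n1`, carbon C5 carries the carbonyl oxygen O6 and the chain methylene C4, and C4 leads through C8 to a methyl ester with carbonyl oxygen O3. Nitrogen N7 carries H7 and the ring carbon C2 of a benzene ring, which bears a nitrile on the neighbouring ring carbon and, on the ring carbon beyond that, an ether oxygen linked through a methylene to a quinoline. No bond forms or breaks: this is a rotation about the bond from carbon to nitrogen of an N-aryl amide. The bond that turns is C5-N7. Before the turn H7 stands on the side of O6, and after the turn C2 does. The energies and structures were obtained with OrbMol v2 (a neural network potential).

The forecaster took the starting form for the less favoured cis-type amide, with the aryl ring facing C4, and judged that the barrier began from a raised floor. Turning about C5-N7 was seen to break the overlap between the nitrogen lone pair and the carbonyl, yet the aryl ring already competed for that lone pair and the ortho nitrile made nitrogen a poorer donor, so less resonance stood to be lost. At the transition state the lone pair was thought able to shift partly into the ring, with help from the nitrile. The slim nitrile was judged to add little strain, and the ether was taken to act mainly through electronics from its place away from the nitrogen-bearing carbon. Relief of the strain between the ring and C4 was counted as a further reduction of the barrier. H7 was pictured swinging toward the chain, where the ester oxygen O3 offered some stabilisation, mostly past the saddle point. The forecaster settled on a barrier under the usual value, with C5-N7 losing its partial double-bond character at the transition state and nitrogen somewhat pyramidal.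

The measure is gas-phase electronic energy, from the starting form. The turn costs a barrier of 13.2 kcal/mol. A single starting conformer underlies the barrier. On the barrier the forecaster said 12.5 kcal/mol, which is 0.7 kcal/mol too low. End minus start comes to -0.9 kcal/mol, and the two count as level. The potential imitates ωB97M-V in def2-TZVPD.

The atoms around the bond trace the following path. C5-N7 passes from 1.38 Å before the turn to 1.45 Å at the transition state and to 1.38 Å after the turn. For the axis at the saddle point the guess stood at 1.44 Å, 0.01 Å too short. The dihedral angle O6-C5-N7-H7 runs from about 10° through 56° in the transition state to about 155°. At the saddle point the torsion angle O6-C5-N7-C2 comes to -86°; it is about 170° before the turn and about 5° after the turn. At the transition state the sum of the three bond angles at N7 comes to about 350°; it is 357° before the turn and 352° after the turn. C5-C4 goes from 1.51 Å through 1.51 Å at the transition state to 1.52 Å. Before the turn the torsion C8-C4-C5-O6 is about -35°, at the transition state -42°, after the turn about -75°. The group joined through C4-C5 turns as well. A turn about N7-C2 comes with the motion. The distance H7···O3 passes from 3.9 Å before the turn to 2.8 Å at the saddle point and to 2.2 Å after the turn. Only one of the two ways over the top was computed.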